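Bonds to make and break in `CN[C:7](C(C)[CH3:6])=[O:5]>>CN[C@@:7]1([OH:5])[C@H](C)[CH2:6]1`: C7-C6 and O5-H6 form, C6-H6 breaks, and C7-O5 drops to a single bond. The steps of one class all share one pattern of changing bonds between the same elements; in this step a carbon-carbon bond forms, a hydrogen-oxygen bond forms, a carbon-hydrogen bond breaks and a carbon-oxygen double bond becomes a single bond; the members are steps that start from one molecule, taken from two public data sets and computed anew. In the steps of one class the same bonds change and the same ones share an atom; the members have at most 10 non-hydrogen atoms. The reactant is an open-chain secondary amide, the isobutyramide with a methyl group on nitrogen. C7 is the carbonyl carbon: it carries O5 through the double bond, the nitrogen, which bears that methyl group and one hydrogen, and the methine carbon of the isopropyl group. That methine carbon bears one hydrogen and two methyl groups. C6 is one of these methyl carbons, with H6 among its three hydrogens. C6 and C7 are both attached to the methine carbon, one atom apart and with no bond between them. O5 bears no hydrogen in the reactant. At the saddle point C7, C6, H6 and O5 form a ring of four atoms. The product is a cyclopropane, its three-membered ring made up of C7, C6 and the former methine carbon, which bears the remaining methyl group. C7 now bears the hydroxyl group and the methylamino group beside its two ring bonds, and C6 is a ring methylene with two hydrogens. The product is drawn with a defined configuration at C7 and at the methyl-bearing ring carbon. In this class one molecule passes through the saddle point; level, geometries and harmonic frequencies: B3LYP-D3(BJ)/def2-SVP, gas phase; both barriers count from the minimum at the reactant end of the path. Zero-point energy is what a molecule's vibrations keep at absolute zero; a barrier takes in its change from starting point to saddle point. This step's barrier goes from 80.2 kcal/mol in electronic energy to 77.6 kcal/mol with zero-point energy: by -2.6 kcal/mol. Four in five of 96 counted steps of the class show a correction from -4.5 kcal/mol to -2.6 kcal/mol, median -3.5 kcal/mol; this step's correction lies at the upper end of that range. On a further step of the class take 3.5 kcal/mol off the electronic barrier and keep a margin of 1.0 kcal/mol: that held in at least four of five counted steps. Applied here the rule yields 76.7 kcal/mol, the calculation 77.6 kcal/mol; that leaves 0.9 kcal/mol, which is inside the margin.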